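Let me look at the drawing: `CC[N+:1](=[CH2:3])[O-:4].C[C:8](C)=[CH:7]C(F)(F)F>>CC[N:1]1[CH2:3][C@@H:7](C(F)(F)F)[C:8](C)(C)[O:4]1`. The forecaster pictured the unit from C3 through N1 to O4 adding across C7 and C8 to close a five-membered ring.

As drawn, from left to right, this step is a 1,3-dipolar cycloaddition of a nitrone to an alkene.

Partner A is `[CH2:3]=[N+:1]([O-:4])CC`, which bears N1, C3 and O4, and partner B is `C[C:8](C)=[CH:7]C(F)(F)F`, which bears C7 and C8.

I read the structures before anything else. N1 carries the ethyl group. C3 is a methylene end, double-bonded to N1 as drawn. O4 sits on N1 and bears the formal negative charge, while N1 bears the formal positive charge. On the other molecule, C7 carries one hydrogen and the trifluoromethyl group. C8 carries two methyl groups. Two bonds form, C3-C7 and O4-C8. C3-N1 drops to a single bond, and C7-C8 drops to a single bond. The product ring has five atoms: N1, C3, C7, C8 and O4. That much is plain from the drawing.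

Now the forecaster's reasoning, step by step. The forecaster reasoned that C3 would reach C7 easily, since C3 was an unsubstituted methylene end and C7 carried only a hydrogen and the trifluoromethyl group. It thought that joining O4 to the fully substituted C8 would be harder. It expected the carbon-carbon bond to be clearly more advanced than the carbon-oxygen bond. It guessed a short partial C3-C7 bond and a longer partial O4-C8 bond. The forecaster reasoned that the trifluoromethyl group on C7 would make the alkene a weaker attacker of C3. It thought that the two methyl groups on C8 would get in the way of O4. It concluded that both effects should push the barrier above that of a simple terminal alkene. It assumed that the binding of the complex would add to the climb. It concluded that the transition state would be central.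

Now I open the calculation. Three questions, in my order: how long, how far, how high.

Length comes first. The path has a single stage. The optimised saddle point has C3-C7 measuring 2.19 Å at the transition state.

The forecast of 2.15 Å for C3-C7 is 0.04 Å shorter than the calculated value and counts as a hit.

I turn to the oxygen side, where the geometry has O4-C8 measuring 2.08 Å.

The forecast of 2.45 Å for O4-C8 is 0.37 Å longer than the calculated value.

I want the finished ring for scale. It has C3-C7 measuring 1.55 Å at the product end of the path, beside O4-C8 measuring 1.46 Å.

How far have the bonds come? I need a yardstick for that. The charges are IAO charges and the bond orders are of Wiberg's kind, in the IAO basis, at B3LYP-D3(BJ)/def2-SVP. The new links carry a bond order of 0.38 for C3-C7 at the transition state and a bond order of 0.35 for O4-C8. The old framework carries a bond order of 1.39 for C3-N1, a bond order of 1.42 for C7-C8 and a bond order of 1.20 for N1-O4. Now I put the new links on a scale. C3-C7 stands at 39% of its change in bond order, and O4-C8 stands at 38% of its change in bond order. On average the two forming bonds stand at 38% of their change in bond order. At the transition state, C3-C7 and O4-C8 are about equally far along. The forecaster's guess that the carbon-carbon bond would be clearly more advanced does not hold.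

The blind forecast that the transition state would be central does not hold: this is an early transition state.

Charge is my next stop. Partner A has given up 0.03 e of charge at the transition state, and partner B has taken up 0.03 e of charge at the transition state. I check one atom that forms a new link. The path carries a charge of -0.52 e on O4 at the reactant end of the path, and then a charge of -0.45 e on O4 at the transition state.

Last question: how high? The level is ωB97X-D/def2-TZVP//B3LYP-D3(BJ)/def2-SVP in the gas phase, the energies are given in electronic energy and a barrier is counted from the complex of the two partners, unless something else is named. I start with what the saddle point costs each partner. The electronic distortion energy of partner B at B3LYP-D3(BJ)/def2-SVP in the gas phase, 11.3 kcal/mol, is smaller than that of partner A, 13.0 kcal/mol. Beside those two costs I set an electronic interaction energy of -22.1 kcal/mol between the two distorted partners at the transition state at B3LYP-D3(BJ)/def2-SVP in the gas phase. I note one height from another starting point, a 2.3 kcal/mol barrier at B3LYP-D3(BJ)/def2-SVP in the gas phase, in electronic energy, above the separated molecules. The ring itself comes with a -23.9 kcal/mol reaction energy at ωB97X-D/def2-TZVP//B3LYP-D3(BJ)/def2-SVP in the gas phase, in electronic energy, between the minima at the two ends of the path. Now the height I came for: the calculation gives an 18.1 kcal/mol barrier at ωB97X-D/def2-TZVP//B3LYP-D3(BJ)/def2-SVP in the gas phase, in electronic energy, above the complex of the two partners.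

The blind forecast of 21.0 kcal/mol for the barrier in electronic energy above the complex of the two partners at ωB97X-D/def2-TZVP//B3LYP-D3(BJ)/def2-SVP in the gas phase lies 2.9 kcal/mol over the calculated value.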